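The first reaction is `C=[C:4]([NH:2]C)[C@@:3](C)(N)[C:12]#N>>C=[C:4]=[C:3](C)N.C[NH:2][C:12]#N`, and the second reaction is `CC(N)(N)/C=[C:10](/[C:5](O)=[O:7])[CH3:13]>>[H]/[O+]=[C-:5]\[OH:7].CC(N)(N)C=[C:10]=[CH2:13]`.

In the first reaction four atoms carry labels. N2 is the nitrogen of a methylamino group: it holds a methyl group, one hydrogen and C4. C4 is the inner carbon of a carbon-carbon double bond; that double bond runs to an unlabelled methylene end, and the two single bonds of C4 run to N2 and C3. C3 is a stereocentre with four different neighbours: a methyl group, an amino group, C4 and C12. C12 is the carbon of the cyano group, held to C3 by a single bond and to an unlabelled nitrogen by a triple bond.

In the second reaction four atoms carry labels. C5 is the carbon of a carboxylic acid group: it holds an unlabelled hydroxyl oxygen by a single bond, O7 by a double bond and C10 by a single bond. O7 is the carbonyl oxygen of that group. C10 is one carbon of a carbon-carbon double bond, and besides C5 it holds C13. The other carbon of that double bond bears no label; it holds one hydrogen and a further carbon with a methyl group and two amino groups. C13 is the carbon of the methyl group on C10. H13 is one of the three hydrogens on C13.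

Both reactants are open chains with no ring as drawn. The first reactant has nine heavy atoms, six carbons and three nitrogens. The second reactant has ten, six carbons, two nitrogens and two oxygens.

In the first reaction the cyano group changes its place: it goes from carbon to nitrogen. One bond forms and two break. N2-C12 forms. C3-C12 breaks, and N2-C4 breaks. C3-C4 rises to a double bond. At the transition state N2, C3, C4 and C12 form a ring of four atoms.

Two molecules stand at the end of the first reaction. One holds C3 and C4: the methylene end, C4 and C3 now make a chain of three carbons joined by two double bonds, with C4 in the middle and the methyl and amino groups still on C3. C3 began as a stereocentre; with three neighbours it is no longer one. The other molecule holds N2 and C12: N2 keeps its methyl group and its hydrogen and now bears the cyano group. That molecule has four heavy atoms, and the one with the three-carbon chain has five.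

In the second reaction a hydrogen changes its place: it goes from carbon to oxygen. One bond forms here too, and two break. O7-H13 forms. C5-C10 breaks, and C13-H13 breaks. C5-O7 drops to a single bond, and C13-C10 rises to a double bond. At the transition state H13, C13, C10, C5 and O7 form a ring of five atoms.

Two molecules stand at the end of the second reaction as well. One holds C10 and C13: C13 has become a methylene end with two hydrogens, and C10 stands in the middle of two double bonds, the other of which runs to the unlabelled carbon that keeps its hydrogen. The carbon with the methyl group and the two amino groups stays on that unlabelled carbon, untouched. The other molecule holds C5, O7 and H13. It has one carbon, two oxygens and two hydrogens, and each oxygen holds one hydrogen. As drawn, C5 carries a formal minus charge, and the unlabelled oxygen carries a formal plus charge and a double bond to C5, while O7 sits on C5 by a single bond.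

Read side by side, the two drawings have a common outline. In each reaction one molecule goes in and two come out. In each, one bond forms and two break, and one of the broken bonds joins two carbons. In each, a chain of three carbons joined by two double bonds appears, and each reactant already holds one of those double bonds. Amino groups stand in both reactions and stay where they are.

The drawings also part in many places. The ring at the transition state has four atoms in the first reaction and five in the second. What travels in the first reaction is a cyano group; what travels in the second is a hydrogen. The first reactant bears a cyano group and a stereocentre; the second bears a carboxylic acid group and has no stereocentre. The product that lacks the three-carbon chain has no formal charges in the first reaction and a formal plus and a formal minus in the second. In the first reaction the one hydrogen on the methylamino nitrogen stays on it.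

Sorted by the bonds that change, one or more of the bonds that form or break in the second reaction end at a hydrogen atom, in the first reaction none does; both start from one molecule and end as more than one; the two are paired because their electronic barriers lie within 5.0 kcal/mol, their heavy atoms within three, they share no molecule and are not of one class.

The level is ωB97M-V/def2-TZVP on geometries from B3LYP-D3(BJ)/def2-SVP in the gas phase throughout; each barrier is counted from the minimum at the reactant end of the path. A frequency calculation at B3LYP-D3(BJ)/def2-SVP gives the zero-point and thermal terms; the temperature is 298.15 K.

For the first reaction, in kcal/mol: 92.0 in electronic energy, 88.8 with zero-point energy, 88.9 as an enthalpy, 88.5 as a free energy (harmonic, 1 atm), 88.6 as a free energy (low modes after Grimme, 1 M).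

For the second reaction, in kcal/mol: 92.2 in electronic energy, 87.8 with zero-point energy, 87.9 as an enthalpy, 87.4 as a free energy (harmonic, 1 atm), 87.5 as a free energy (low modes after Grimme, 1 M).

Moving the standard state from 1 atm to 1 M leaves both free-energy barriers as they are: in each reaction one species goes in and one saddle point comes out. Apart from the standard state, the last step moves the first reaction's barrier by about +0.1 and the second's by about +0.2 kcal/mol: the low modes' treatment after Grimme.

In electronic energy the two barriers lie within 1.0 kcal/mol of each other; in free energy (low modes after Grimme, 1 M) the first reaction's is the higher by 1.1 kcal/mol. Zero-point energy changes the first reaction's barrier less the second's by +1.2, the step to enthalpy by 0.0, the step to free energy by +0.1 and the last step by 0.0 kcal/mol: +1.3 kcal/mol in all, from -0.2 kcal/mol in electronic energy to +1.1 kcal/mol in free energy (low modes after Grimme, 1 M); a plus raises the first reaction's barrier against the second's. The largest of the four parts is that of zero-point energy; in 81 of every 100 pairs of this kind (a hydrogen at the changing bonds in one reaction alone; both from one molecule to more than one) drawn as this one is, computed alike, in which one step leads at all, the same step leads. With zero-point energy the second reaction's barrier changes by -4.4 and the first reaction's by -3.2 kcal/mol: the lower step, by 1.2 kcal/mol, is the second reaction's.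

C13-H13 sits on the methyl group at C10, the carbon that also holds the carboxylic acid group through C5. In the calculation, the first reaction has eleven modes above 2,500 cm-1 in the reactant and eleven at the saddle point; the second has twelve and eleven; in both the first count equals the number of bonds to hydrogen atoms; in the second reaction one bond to hydrogen breaks, C13-H13, and one such mode is missing at the saddle point; in the first reaction none breaks and none is missing.

Both drawings carry their bonds to hydrogen on several groups, and the stretches of those bonds stand apart from everything else: the modes above 2,500 cm-1 move the first reaction's barrier by -0.7 and the second's by -4.8 kcal/mol: the second reaction's part is the lower by 4.1 kcal/mol; all other modes together move the first's by -2.5 and the second's by +0.4 kcal/mol.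

Our own pair carries its one moving hydrogen in the second reaction: in this pair, as in 82 of 100 of its kind, the lower zero-point step is that of the reaction with a hydrogen among the atoms whose bonds form or break; here every pair of the kind is counted, whichever step leads, and only the two zero-point steps are compared. In the second reaction one stretch of a bond to hydrogen, a mode above 2,500 cm-1, is there in the reactant and not at the saddle point: that of the bond that breaks; its zero-point energy comes off the barrier; of the 4.1 kcal/mol that the modes above 2,500 cm-1 put between the two zero-point steps, all other modes together take back 2.9 kcal/mol.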